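`[Pd+:3]<-1([CH2:1][CH2:4]c2ccccc2/C=C/c2nc(N3CCN(CC3)C)nc(N)n2)<-[P:5](c2ccccc2)(c2ccccc2)CCC[P:6]1(c1ccccc1)c1ccccc1`

The organic partner is a substituted ethyl chain on palladium: C1, a methylene carbon, is bonded to Pd3, and C4, its neighbour along the chain, carries H4 and a benzene ring. The adjacent ring carbon holds an alkene, and that alkene runs on to a triazine ring bearing an amino group and a piperazine capped with a methyl group. Here is the step: `[Pd+:3]<-1([CH2:1][CH2:4]c2ccccc2/C=C/c2nc(N3CCN(CC3)C)nc(N)n2)<-[P:5](c2ccccc2)(c2ccccc2)CCC[P:6]1(c1ccccc1)c1ccccc1>>[PdH+:3]<-1<-2(<-[P:6](c3ccccc3)(CCC[P:5]2(c2ccccc2)c2ccccc2)c2ccccc2)<-[CH2:1]=[CH:4]1c1c(cccc1)/C=C/c1nc(nc(N2CCN(CC2)C)n1)N`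

The step is a beta-hydride elimination at cationic palladium. Arrows mark atoms through which ligands lend electrons to the metal, and neighbouring carbons with arrows are held side-on as one unit. OrbMol v2 (a neural network potential) supplied both geometries and energies.

Now read the metal. In the starting complex Pd3 bears bis(diphenylphosphino)propane. P5 and P6 each hold phenyl rings, and a propane chain links them into a chelate around the metal. In the end drawing, C1 and C4 sit on Pd3 as one side-on unit, and the alkene out on the benzene ring stays away from the metal, as does the triazine. By the drawing, Pd3-H4 forms, and C4-H4 breaks; C4 joins Pd3 as part of the bound alkene.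

The drawing leaves some things open, and I want them written down as questions. Is H4 already in touch with the metal at the start? The drawing omits it, but at the start H4 and C4 are already held by Pd3, an agostic contact. Do P5 and P6 keep their places around Pd3 from start to end? On Pd3, C1 lies opposite P5 at the start and the former H4 opposite P6 at the end; rearranged forms were left out. What about the charge on the complex? The system bears a single positive charge overall, and no counterion was included.

Now the shape at the three points, taking the travelling hydrogen first. C4-H4 moves from 1.16 Å before the step to 1.73 Å in the transition state. Pd3-H4 moves from 1.60 Å at the saddle point to 1.57 Å after the step.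

Next come the chain carbons on the metal. Pd3-C4 passes from 2.43 Å before the step to 2.29 Å in the transition state. Pd3-C1 measures 2.14 Å in the transition structure, against 2.03 Å before the step and 2.28 Å after the step. C1-C4 goes from 1.51 Å through 1.41 Å at the saddle to 1.37 Å.

Then I check the chelate. Pd3-P5 is 2.38 Å before the step, 2.31 Å in the transition state and 2.27 Å after the step. Pd3-P6 is 2.24 Å before the step, 2.33 Å at the transition state and 2.37 Å after the step. The angle C1-Pd3-P6 is 88° before the step, 88° at the saddle and 83° after the step.

OrbMol v2 approximates ωB97M-V/def2-TZVPD; a small network taught at this level on like steps corrected the electronic energies.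

With the geometry done, I turn to the energies.

Counting starts at the first minimum, in gas-phase electronic energy.

The path runs through a saddle point 8.5 kcal/mol above the start.

The barrier comes from a single starting conformer.

The end lies 7.0 kcal/mol above the start. In one direction, forward or back, the barrier lies near the method's error. Zero-point energy is not part of the electronic energies, and a hydrogen moves in this step.

The earlier and later steps of the cycle were not calculated.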